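Which bonds change in the step `CC[C@@:9]1(c2cccc([N+](=O)[O-])c2)[CH2:5][C:8](=O)[O:1]1>>CC[C:9](c1cccc([N+](=O)[O-])c1)=[O:1].O=[C:8]=[CH2:5]`, between which labelled atoms, and what stands at those atoms?

C9 carries an ethyl group and a meta-nitrophenyl group, and its other two bonds go to C5 and O1, so it has four different partners and a drawn configuration. The nitro group stands on the phenyl ring at the meta position relative to the ring carbon joined to C9. C5 is a methylene carbon with two hydrogens, lying between C9 and C8. C8 bears a carbonyl oxygen and is also joined to O1. The step drawn here, read from left to right, is a [2+2] cycloreversion of a beta-lactone to a ketene and a carbonyl compound.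

The left side is one molecule with a four-membered ring, the beta-lactone. The right side is two molecules. One is a ketone, with C9 as its carbonyl carbon and O1 as its carbonyl oxygen, and with the ethyl and meta-nitrophenyl groups as its two substituents. The other is ketene, with C5 as its methylene end and C8 as its central carbon, which has double bonds to C5 and to the unlabelled oxygen.

Two ring bonds break: C5-C9 and O1-C8. C5-C8 rises to a double bond, and C9-O1 rises to a double bond. Both of these pairs of atoms are already bonded in the ring, and the two double bonds are what is new on the product side. C9 has four partners on the left and three on the right, where its drawn configuration is gone.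

One set of geometries, optimised at B3LYP-D3(BJ)/def2-SVP, serves both levels; each reaction energy is taken between the separate, relaxed molecules of the two sides; the energies are electronic, in the gas phase. At M06-2X/def2-TZVP this step's reaction energy is 25.4 kcal/mol; at ωB97M-V/def2-TZVP it is 27.4 kcal/mol: the reaction energy shifts by +2.0 kcal/mol. Among the 167 steps counted for this class, shifts run from +1.0 kcal/mol to +2.1 kcal/mol in eight cases of ten, with a median of +1.6 kcal/mol; among those counted, this step lies inside that span. On a further step of the class, the class's rule gives that step's reaction energy at ωB97M-V/def2-TZVP as the one at M06-2X/def2-TZVP plus 1.6 kcal/mol; 0.6 kcal/mol is the margin, as far as that span reaches from the median; that margin is on the change of level alone. Worked on this step, 25.4 kcal/mol plus 1.6 kcal/mol makes 27.0 kcal/mol; the value computed at ωB97M-V/def2-TZVP is 27.4 kcal/mol, 0.4 kcal/mol away, inside the margin.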